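The trifluoromethoxy member: `C=CC[N:7]=[N+:9]=[N-:8].FC(F)(F)OC[C:1]#[CH:6]>>C=CC[n:7]1[n:9][n:8][cH:6][c:1]1COC(F)(F)F`

The ethoxy member: `C=CC[N:7]=[N+:9]=[N-:8].CCOC[C:1]#[CH:6]>>C=CC[n:7]1[n:9][n:8][cH:6][c:1]1COCC`

As drawn, from left to right, either reaction is a 1,3-dipolar cycloaddition of an azide to an alkyne.

One group separates the two reactions: the trifluoromethoxy member carries a trifluoromethoxy group where the ethoxy member carries an ethoxy group. That group belongs to the alkyne partner in each case. The alkyne is terminal: C6 bears a hydrogen atom, and C1 bears a methylene carbon, which is bonded to the oxygen of the group. The changed group thus stands on the methylene carbon next to C1, one atom removed from the reacting atoms. The other partner in both members is allyl azide, a chain of three nitrogen atoms, N7, N9 and N8, with the allyl group on N7; its carbon-carbon double bond is drawn unchanged in the product. In both members two bonds form, N7-C1 and N8-C6, and no bond breaks as drawn; C1-C6, a triple bond in the alkyne, drops to a double bond. Each product is a triazole, a ring of five atoms holding three nitrogens and two carbons. In that ring N7 is bonded to C1 and to N9, N9 to N8, N8 to C6, and C6 to C1. The allyl group stays on N7, the hydrogen on C6, and the methylene carbon with its group on C1, so the two substituents stand on neighbouring ring atoms.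

Each structure is the one optimised in the gas phase, with the solvent model added by a single-point calculation; either member's barrier starts from the separated molecules; electronic energy and the level B3LYP-D3(BJ)/def2-SVP apply to every barrier here; two barriers that lie 1.0 kcal/mol or less apart count as too close to call.

In the gas phase, the trifluoromethoxy member has a barrier of 9.2 kcal/mol and the ethoxy member one of 10.1 kcal/mol; at 0.9 kcal/mol apart the two are too close to call.

In a conductor-like polarizable continuum model of toluene the barrier is 10.7 kcal/mol for the trifluoromethoxy member and 11.8 kcal/mol for the ethoxy member: the two lie 1.1 kcal/mol apart, and the trifluoromethoxy member has the lower barrier.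

With the change of medium the trifluoromethoxy member's barrier moves by +1.5 kcal/mol and the ethoxy member's by +1.7 kcal/mol; the gap, the ethoxy member's barrier less the trifluoromethoxy member's, goes from +0.9 kcal/mol to +1.1 kcal/mol: a move of 0.2 kcal/mol.

Over 420 counted pairs, made of 327 reactions of this class, barriers move by 1.2 kcal/mol in the median, gaps by 0.2 kcal/mol, each taken without its sign; in eight of ten pairs the gap moves by 0.5 kcal/mol at most; among the 226 pairs with a called gap in the gas phase the order is the same in the conductor-like model of toluene for 201, the other way round for none and too close to call for 25; this pair is among those counted.

With a further pair of the class in view, carry the gap over from the gas phase to the conductor-like model of toluene unchanged and allow 0.5 kcal/mol, which covers eight cases of ten; against a gap's 0.2 kcal/mol, a barrier's own median move is 1.2 kcal/mol: twice as much or more; what is counted is what the change of medium does to a pair's gap, not the error of the continuum model.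

This pair's own move of the gap, 0.2 kcal/mol, lies within the 0.5 kcal/mol that covers eight cases of ten; and an order that cannot be called in the gas phase is called in the conductor-like model of toluene: the lower barrier is the trifluoromethoxy member's.

How often such an estimate holds was counted on some computed cases of the class; for further cases it may hold less often.

B3LYP-D3(BJ)/def2-SVP puts the gas-phase barriers too low: on the same geometries ωB97M-V/def2-TZVP gives 16.0 kcal/mol for the trifluoromethoxy member and 17.3 kcal/mol for the ethoxy member.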